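In `[H]/N=C\[N+:5](N)=[C-:4]\[H].C#[CH:6]>>[H]/N=C\[N:5](N)[CH2:4][C:6]#C`, the reacting nitrogen N5 carries an amino group and an imine carbon, which has a double bond to a further nitrogen bearing one hydrogen, and the neighbouring reacting carbon C4 carries a single hydrogen. The steps classed with this one are steps that start from two molecules, taken from a public data set and computed anew; they share one pattern of bonds with it: a carbon-carbon bond forms, a carbon-hydrogen bond forms, a carbon-hydrogen bond breaks and a carbon-nitrogen double bond becomes a single bond. Of a structure only the changing bonds, and which of them have an atom in common, decide on membership; 10 non-hydrogen atoms is the largest member's size. The charged molecule, `[H]/[C-:4]=[N+:5](N)/C=N\[H]`, is drawn with a double bond between C4 and N5, a formal negative charge on C4 and a formal positive charge on N5. Its partner, `C#[CH:6]`, is acetylene: two carbons joined by a triple bond, each bearing one hydrogen. C6 is one of these carbons, and H6 is the hydrogen attached to it. C6-H6 breaks, and H6 is taken up by C4, where C4-H6 forms. C4-C6 forms in the same step, joining the two reacting carbons. C4-N5 drops to a single bond. At the saddle point, C4, C6 and H6 make up a ring of three atoms, and N5 lies outside it. In the product, `[H]/N=C\[N:5](N)[CH2:4][C:6]#C`, C4 is a methylene carbon bearing its original hydrogen, the former H6, N5 and C6; C6 bears C4 where H6 was attached, and N5 carries no formal charge. The two barriers told here count from the separated molecules; in this class two molecules meet at the saddle point; all at B3LYP-D3(BJ)/def2-SVP, geometries and harmonic frequencies too, as ideal gases at 298.15 K and 1 atm each. To reach a free energy of activation the electronic barrier is corrected for zero-point energy, for thermal enthalpy and, through minus the temperature times its change, for entropy. This step's barrier goes from 16.1 kcal/mol in electronic energy to 23.5 kcal/mol in free energy: by +7.4 kcal/mol. Taken alone the entropy term amounts to +8.3 kcal/mol; joining two freely moving molecules into one unit at the saddle point trades translation and rotation for vibration. The class is counted over 38 steps: their median correction is +9.3 kcal/mol, and four in five of them fall between +7.8 kcal/mol and +10.6 kcal/mol; the step told here lies under that range. With only the electronic barrier of a further step in hand: add 9.3 kcal/mol, keep 1.5 kcal/mol as margin; at least four of five counted steps lay inside. Applied here the rule yields 25.4 kcal/mol, the calculation 23.5 kcal/mol; that leaves 1.9 kcal/mol, which is outside the margin. With the geometries unchanged, a better level, ωB97M-V/def2-TZVP, gives this step an electronic barrier of 23.1 kcal/mol.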